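A: What can be said about this barrier before anything is computed for this molecule?
B: Start with the drawings. What do they show?
A: The reactant is `C/[C:5](=[CH:4]/N)[CH2:6][CH:9]=O`, the product `C[C:5]([C@H:4](N)[CH:9]=O)=[CH2:6]`. In the reactant, C5 is doubly bonded to C4, which carries the amino group. C5 also holds a methyl group and the methylene carbon C6. C6 in turn carries the aldehyde carbon C9.
B: And in the product?
A: The aldehyde carbon sits on C4. So C9-C4 forms and C6-C9 breaks. C6-C5 rises to a double bond, and C5-C4 drops to a single bond. The formyl group has moved from one end of a three-carbon unit to the other, and the double bond has moved the opposite way.
B: Which atoms take part at the saddle point?
A: C4, C5, C6 and C9. The reacting atoms form a ring of four atoms at the transition state.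
B: Then we need relatives. By what is this reaction grouped with others, and over how many are the numbers counted?
A: The grouping has its own wording.

What makes these reactions one class: C9-C4 forms, C6-C9 breaks, and C6-C5 and C5-C4 change their bond order; one reactant molecule; the RGD1 data set, computed anew at B3LYP-D3(BJ)/def2-SVP. Nothing else is shared by rule.

The numbers of the class are counted over 55 of the reactions of this class from the RGD1 data set that we have computed anew, each with a path of our own that joins its two ends.

B: Before you quote an energy, state the convention.
A: Throughout, barriers are counted from the minimum at the reactant end of the path; unless something else is named they are given in electronic energy, in the gas phase, at ωB97M-V/def2-TZVP//B3LYP-D3(BJ)/def2-SVP.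
B: Now, where does the group lie?
A: Its anchor is a median barrier of the class of 66.0 kcal/mol in electronic energy above the minimum at the reactant end of the path. Toward the bottom of the spread stands a 10th-percentile barrier of the class of 47.8 kcal/mol.
B: And the energy change from end to end?
A: There the card has a median reaction energy of the class of 6.2 kcal/mol in electronic energy.
B: How does that turn into a number for our molecule?
A: For our molecule, the class card's estimate of 66.2 kcal/mol for the barrier in electronic energy above the minimum at the reactant end of the path at ωB97M-V/def2-TZVP//B3LYP-D3(BJ)/def2-SVP in the gas phase, made without this reaction, came out 3.5 kcal/mol too high.
B: How good is such an estimate across the group?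
A: The test by leaving out shows a mean absolute error of 13.1 kcal/mol for the card's own estimate of the barrier in electronic energy (the median of the other members), each member left out in turn. As a count, for 7% of the members the left-out estimate lies within two kcal/mol of the calculated barrier.
B: Now the molecule's own result. How high is the climb?
A: The calculation finds a 62.7 kcal/mol barrier in electronic energy above the minimum at the reactant end of the path at ωB97M-V/def2-TZVP//B3LYP-D3(BJ)/def2-SVP in the gas phase.
B: And the two ends of the path?
A: Between them lies a reaction energy of 7.4 kcal/mol in electronic energy between the minima at the two ends of the path at ωB97M-V/def2-TZVP//B3LYP-D3(BJ)/def2-SVP in the gas phase.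
B: Where along the path does the saddle point stand?
A: By the computed structure, this is a central transition state.
B: On to the lengths. What does the group offer for the forming bond?
A: The card holds a median C9-C4 length of 1.96 Å at the transition states of the class and a 90th-percentile C9-C4 length of 2.38 Å.
B: What did it foresee for our two bonds?
A: For the forming bond, the class card's estimate of 1.95 Å for C9-C4 at the transition state, made without this reaction, came out 0.16 Å too short. For the breaking bond, the class card's estimate of 1.94 Å for C6-C9 at the transition state, made without this reaction, came out 0.22 Å too short.
B: And the optimised saddle point itself?
A: It has 2.11 Å for C9-C4 and 2.16 Å for C6-C9 at the transition state.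
B: How do these two distances compare?
A: In the optimised structure, C6-C9 at the transition state, 2.16 Å, is longer than C9-C4, 2.11 Å.
B: Which of the two changes has come further, and by what yardstick?
A: The yardstick is the bond order: the bond orders are of Wiberg's kind, in the IAO basis, at B3LYP-D3(BJ)/def2-SVP. On that scale, at the transition state, C6-C9 is further along than C9-C4.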